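Start with the two molecules as drawn, `COC[N:3]=[N+:9]=[N-:2]` and `CO/[CH:4]=[CH:1]/C`. What sits on the reacting atoms? In the first you have a chain of three nitrogens: N3 carries the methoxymethyl group, N9 stands in the middle, and N2 is the bare terminal atom. In the second you have a carbon-carbon double bond: C4 carries a methoxy group and C1 carries a methyl group. Each end of the nitrogen chain must find a carbon, so a ring of five atoms closes, made of N3, N9, N2, C1 and C4.

How many ways can the ends pair up? Two, and you should write both down. One path is `COC[N:3]=[N+:9]=[N-:2].CO/[CH:4]=[CH:1]/C>>COC[N:3]1[N:9]=[N:2][C@H:1](C)[C@H:4]1OC`. Here N3-C4 forms and N2-C1 forms, and the product is `COCN1N=N[C@H](C)[C@H]1OC`, with the methoxy-bearing carbon at the substituted nitrogen. The rival path is `COC[N:3]=[N+:9]=[N-:2].CO/[CH:4]=[CH:1]/C>>COC[N:3]1[N:9]=[N:2][C@H:4](OC)[C@H:1]1C`. Here N3-C1 forms and N2-C4 forms, and the product is `COC[N:3]1[N:9]=[N:2][C@H:4](OC)[C@H:1]1C`, with the methoxy-bearing carbon at the terminal nitrogen. On both paths two bonds form, the carbon-carbon double bond drops to a single bond, and N3-N9 drops to a single bond. The atoms are the same; only the pairing differs.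

What can you make of this from the drawings alone? Let us hear a forecaster who worked from the structures. The forecaster reasoned that the filled orbital of the alkene and the empty orbital of the azide would make the decisive pair. The forecaster thought that the filled orbital would be largest on C1, away from the oxygen. It reasoned that the empty orbital would be largest on N2. Matching the large lobes should then bond N2 to C1 and N3 to C4. Positive charge on C4 should find help from the oxygen lone pair. The rival path would leave that charge on C1, with only a methyl group to help. The forecaster expected that the path with the methoxy-bearing carbon at substituted nitrogen would have the lower barrier, and that electronics would decide the size of the gap.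

Energies are given in electronic energy at ωB97M-V/def2-TZVP//B3LYP-D3(BJ)/def2-SVP in the gas phase and a barrier is counted from the separated molecules, unless something else is named. Take the order of the two paths: the blind forecast that the methoxy-bearing carbon at substituted nitrogen path would have the lower barrier holds: the barrier in electronic energy above the separated molecules at ωB97M-V/def2-TZVP//B3LYP-D3(BJ)/def2-SVP in the gas phase on the methoxy-bearing carbon at substituted nitrogen path, 20.1 kcal/mol, is lower than that on the methoxy-bearing carbon at terminal nitrogen path, 22.2 kcal/mol. The blind forecast of 4.0 kcal/mol for the gap by which the methoxy-bearing carbon at substituted nitrogen path would lie below the other, both barriers taken in electronic energy above the separated molecules at ωB97M-V/def2-TZVP//B3LYP-D3(BJ)/def2-SVP in the gas phase, came out 1.9 kcal/mol too large, which counts as a hit. In the calculation, the barrier in electronic energy above the separated molecules at ωB97M-V/def2-TZVP//B3LYP-D3(BJ)/def2-SVP in the gas phase of the methoxy-bearing carbon at substituted nitrogen path lies 2.1 kcal/mol below that of the methoxy-bearing carbon at terminal nitrogen path. The methoxy-bearing carbon at substituted nitrogen path is favoured over the methoxy-bearing carbon at terminal nitrogen path, of the paths computed.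

Now walk along each path to its transition state. By bond order is meant the Wiberg bond order in the IAO basis, by charge the IAO charge, at B3LYP-D3(BJ)/def2-SVP. The transition state is early in both paths. How far have the new bonds come? Begin with the methoxy-bearing carbon at substituted nitrogen path. There N3-C4 has covered 27% of the way to its product bond order at the transition state of the methoxy-bearing carbon at substituted nitrogen path, and N2-C1 has covered 43% of the way to its product bond order. N2-C1 is further along than N3-C4 at the transition state of the methoxy-bearing carbon at substituted nitrogen path. Turn now to the methoxy-bearing carbon at terminal nitrogen path. Here N3-C1 has covered 35% of the way to its product bond order at the transition state of the methoxy-bearing carbon at terminal nitrogen path, and N2-C4 has covered 35% of the way to its product bond order. At the transition state of the methoxy-bearing carbon at terminal nitrogen path, N2-C4 and N3-C1 are about equally far along.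

What do the atoms carry at these two saddle points? Look at the carbons of the old double bond, where you find a charge of 0.11 e on C4 at the transition state of the methoxy-bearing carbon at substituted nitrogen path and a charge of -0.17 e on C1. The other transition state shows a charge of 0.05 e on C4 at the transition state of the methoxy-bearing carbon at terminal nitrogen path and a charge of -0.11 e on C1. Move to the terminal nitrogen: the charge on N2 at the transition state of the methoxy-bearing carbon at terminal nitrogen path, -0.21 e, and that at the transition state of the methoxy-bearing carbon at substituted nitrogen path, -0.20 e, are about the same. And the substituted nitrogen? The charge on N3 at the transition state of the methoxy-bearing carbon at terminal nitrogen path, -0.23 e, is more positive than that at the transition state of the methoxy-bearing carbon at substituted nitrogen path, -0.28 e.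

Does the charge on N3 go along with the barrier here?

In this pair the lower barrier in electronic energy above the separated molecules at ωB97M-V/def2-TZVP//B3LYP-D3(BJ)/def2-SVP in the gas phase goes with the more negative charge on N3 at the transition state.

Now the products. The reaction energy in electronic energy between the separate, relaxed molecules of the two sides at ωB97M-V/def2-TZVP//B3LYP-D3(BJ)/def2-SVP in the gas phase on the methoxy-bearing carbon at terminal nitrogen path, -33.0 kcal/mol, is higher than that on the methoxy-bearing carbon at substituted nitrogen path, -34.4 kcal/mol. A last look at the barriers: the barrier in electronic energy above the separated molecules at B3LYP-D3(BJ)/def2-SVP in the gas phase on the methoxy-bearing carbon at terminal nitrogen path, 15.2 kcal/mol, is higher than that on the methoxy-bearing carbon at substituted nitrogen path, 13.0 kcal/mol.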